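Notes to self. The first reaction as drawn: `CO[CH2:8][C@@H:9](C)[CH:5]=O>>CO/[CH:8]=[CH:9]\C.O=[CH2:5]`. The second reaction as drawn: `[H]/N=[C:1](/[N:7](N)[CH:3]=C)[NH:6]C>>C=[CH:3][NH:6]C.N=[C:1]=[N:7]N`.

How far apart do the barriers of the aldehyde that gives off formaldehyde and of the vinyl guanidine that gives off a vinylamine stand, at the two ends of the series from electronic energy to free energy?

Start with the aldehyde and read the chain from the left of the drawing. A methoxy group comes along, and its oxygen sits on C8, a methylene carbon. Then comes C9, a stereocentre that bears a methyl group and one hydrogen. Then comes the formyl group, whose carbon is C5, with its doubly bonded oxygen and its own hydrogen. H8 is one of the hydrogens on C8, and it changes partner. C5-H8 forms. C8-H8 breaks. C9-C5 breaks in the same step, and C8-C9 rises to a double bond. So the hydrogen crosses from the carbon next to the ether oxygen over to the formyl carbon, and the formyl carbon leaves the chain. The carbon-oxygen double bond of the formyl group stays as it is. At the end there is a new alkene between C8 and C9, with the methoxy group on C8 and the methyl group on C9: an enol ether. Beside it stands formaldehyde, built from C5, its oxygen, its own hydrogen and H8. The stereocentre at C9 is gone. At the saddle point the reacting atoms C5, H8, C8 and C9 form a ring of four atoms.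

Now the guanidine. C1 is the central carbon, with three nitrogens on it. The unlabelled one is an imine nitrogen that carries a hydrogen and only looks on. N6 bears a methyl group and a hydrogen. N7 bears an amino group and a vinyl group, and C3 is the vinyl carbon bound to N7. The vinyl group crosses from N7 to N6. N6-C3 forms and N7-C3 breaks. N6-C1 breaks in the same step, and N7-C1 rises to a double bond. The hydrogen on N6 stays on N6, and the amino group stays on N7. At the end N6 carries the methyl group, the vinyl group and its hydrogen: a vinylamine with a methyl group on nitrogen. Beside it stands a carbodiimide, with C1 doubly bonded to the imine nitrogen and to N7, and the amino group still on N7. At the saddle point the reacting atoms N6, C3, N7 and C1 form a ring of four atoms.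

The two drawings share one outline of change. In each, something crosses between two atoms that have a common neighbour. The bond from that neighbour to the receiving atom breaks, and the bond from that neighbour to the giving atom rises to a double bond. What crosses is a single hydrogen in the aldehyde and a whole vinyl group in the guanidine. The ring atoms are carbon and hydrogen in the aldehyde, carbon and nitrogen in the guanidine. Every hydrogen of the aldehyde sits on carbon. The guanidine has hydrogens on carbon and on nitrogen. The aldehyde has a stereocentre and the guanidine has none.

For the aldehyde and the guanidine set next to each other, in the first reaction a hydrogen is among the atoms whose bonds form or break, in the second reaction none is; both start from one molecule and end as more than one; the two are paired because their electronic barriers lie within 5.0 kcal/mol, their heavy atoms within three, they share no molecule and are not of one class.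

Each barrier is counted from the minimum at the reactant end of the path; all stand at ωB97M-V/def2-TZVP on geometries from B3LYP-D3(BJ)/def2-SVP in the gas phase. Temperature 298.15 K; zero-point and thermal terms from a frequency calculation at B3LYP-D3(BJ)/def2-SVP.

The first reaction's barrier in kcal/mol: electronic energy 70.5; with zero-point energy 67.3; enthalpy 67.1; free energy (harmonic, 1 atm) 67.4; free energy (low modes after Grimme, 1 M) 67.5. The barrier of the second reaction, kind by kind, in kcal/mol: 70.0 (electronic energy), 67.8 (with zero-point energy), 67.6 (enthalpy), 68.2 (free energy, harmonic, 1 atm), 68.2 (free energy, low modes after Grimme, 1 M).

From 1 atm to 1 M neither free-energy barrier moves: in each reaction one species becomes one saddle point. What is left of the last step once the standard state is set aside, about 0.0 in the first reaction and about 0.0 kcal/mol in the second, is the low modes' treatment after Grimme.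

The two barriers lie within 1.0 kcal/mol of each other at both ends of the series, in electronic energy and in free energy (low modes after Grimme, 1 M). Zero-point energy gives -1.0, the step to enthalpy 0.0, the step to free energy -0.3 and the last step +0.1 kcal/mol to the first reaction's barrier less the second's: in sum -1.2 kcal/mol, from +0.5 kcal/mol in electronic energy to -0.7 kcal/mol in free energy (low modes after Grimme, 1 M); a plus raises the first reaction's barrier against the second's. No other step moves the gap as far as zero-point energy does; among pairs of this kind (a hydrogen at the changing bonds in one reaction alone; both from one molecule to more than one) chosen as this one is, computed alike, in which one step leads at all, it is that step in 81 of every 100. Adding zero-point energy moves the first reaction's barrier by -3.2 and the second reaction's by -2.2 kcal/mol: the first reaction's step is the lower.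

In the aldehyde as drawn, C8-H8 sits on the methylene carbon that carries the methoxy group, right next to C9.

Before anything changes the first reaction has ten bonds to hydrogen as drawn, the second ten. Above 2,500 cm-1 the first reaction has ten modes in the reactant and nine at the saddle point, the second ten and ten; in both the first count equals the number of bonds to hydrogen atoms; in the first reaction one bond to hydrogen breaks, C8-H8, and one such mode is missing at the saddle point; in the second reaction none breaks and none is missing. The first reaction's zero-point step has -3.5 from the modes above 2,500 cm-1 and +0.3 kcal/mol from all other modes together, the second's -0.1 and -2.1 kcal/mol: the part of the modes above 2,500 cm-1 is the lower in the first reaction. The zero-point step is the lower where a hydrogen is among the atoms whose bonds form or break, as in 82 of 100 pairs of this kind; here every pair of the kind is counted, whichever step leads, and only the two zero-point steps are compared. The modes above 2,500 cm-1 are the stretches of the bonds to hydrogen; in the first reaction the hydrogen whose bond breaks has no such stretch at the saddle point, and that stretch's zero-point energy comes off the barrier; all other modes together close again 2.4 kcal/mol of the gap of 3.4 kcal/mol that the modes above 2,500 cm-1 put between the two zero-point steps.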